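`C/[N:7]=[N+:6](\C)[N-:4]C1CC1.FC[C:9]#[CH:5]>>C[N:7]1[N:6](C)[N:4](C2CC2)[C:9](CF)=[CH:5]1`

`C/[N:7]=[N+:6](\C)[N-:4]C(=O)C(F)(F)F.FC[C:9]#[CH:5]>>C[N:7]1[N:6](C)[N:4](C(=O)C(F)(F)F)[C:9](CF)=[CH:5]1`

Taken from left to right as drawn, the one reaction is a 1,3-dipolar cycloaddition of an azimine to an alkyne and so is the other.

A single group separates the two drawings: N4 carries a cyclopropyl ring in the cyclopropyl member and a trifluoroacetyl group in the trifluoroacetyl member. The left-hand side of each reaction holds two separate molecules. One is the azimine, an open chain of the three nitrogen atoms N7, N6 and N4, with a methyl group on N7 and another on N6. In this chain N6 bears a formal positive charge, N4 bears a formal negative charge, and N7-N6 is drawn as a double bond. The other molecule is the alkyne, whose triple bond joins C5, the terminal carbon with its hydrogen, to C9, which bears the fluoromethyl group. The right-hand side of each reaction holds one molecule without formal charges, with a five-membered ring of N7, N6, N4, C9 and C5. Two bonds are new there: N7-C5 and N4-C9. No bond is lost outright: N7-N6 drops to a single bond, and C5-C9 is drawn as a double bond. On the left-hand side the varied group stands on N4, the charged end of the nitrogen chain. On the right-hand side it stands on N4 as a ring atom joined to N6 and C9, so in both drawings it sits directly on an atom whose bonds change.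

Lower means further towards the negative; at 1.0 kcal/mol or less apart, two reaction energies are too close to call; the four reaction energies are computed at B3LYP-D3(BJ)/def2-SVP for the gas phase; right-hand side less left-hand side, taken between the separate, relaxed molecules of the two sides: that is either member's reaction energy; reactants and products keep the structures optimised at B3LYP-D3(BJ)/def2-SVP, where their harmonic frequencies are computed as well; zero-point correction means adding, for each molecule, the energy that its harmonic vibrations keep at absolute zero.

In electronic energy the reaction energy of the cyclopropyl member is -58.0 kcal/mol and that of the trifluoroacetyl member -67.4 kcal/mol, so that the trifluoroacetyl member lies 9.4 kcal/mol lower.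

Taken in the zero-point-corrected energy, the reaction energy is -53.9 kcal/mol in the cyclopropyl member's case and -63.1 kcal/mol in the trifluoroacetyl member's; the difference comes to 9.2 kcal/mol, and the lower value belongs to the trifluoroacetyl member.

On paper, the trifluoroacetyl member's reaction forwards and the cyclopropyl member's backwards add up to an exchange, whose energy is the trifluoroacetyl member's reaction energy less the cyclopropyl member's.

Between electronic energy and the zero-point-corrected energy the shifts in reaction energy are +4.1 kcal/mol for the cyclopropyl member, +4.3 kcal/mol for the trifluoroacetyl member; the difference between the two changes by 0.2 kcal/mol, from -9.4 kcal/mol to -9.2 kcal/mol.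

Within the class (570 counted pairs from 377 reactions), signs aside, the median is 4.0 kcal/mol for a reaction energy's shift and 0.2 kcal/mol for a difference's change, and 0.4 kcal/mol bounds the change in eight pairs out of ten; 447 pairs can be ranked in electronic energy, and in the zero-point-corrected energy the ranking is unchanged in 431, reversed in none and lost, as too close, in 16; this pair is part of that count.

Given a further pair from this class, the difference in electronic energy serves as the estimate in the zero-point-corrected energy, to within 0.4 kcal/mol eight times out of ten; of the 447 ranked pairs the ranking survives in 431; single reaction energies are shifted at least twice as much, 4.0 kcal/mol against 0.2 kcal/mol in the median; agreement between the two settings is counted; the accuracy of the harmonic treatment is a separate matter.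

Held against that rule, this pair's difference changes by 0.2 kcal/mol, within the rule's 0.4 kcal/mol; in electronic energy as in the zero-point-corrected energy, the lower reaction energy belongs to the trifluoroacetyl member.

How often such an estimate holds was counted on some computed cases of the class; for further cases it may hold less often.

On the same geometries the more reliable ωB97M-V/def2-TZVP gives electronic reaction energies of -58.0 kcal/mol for the cyclopropyl member and -63.7 kcal/mol for the trifluoroacetyl member.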